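Notes to self on a pair of acyl shifts. The methyl member is `[H]/[N:2]=[C:5](\C)[C:4](=C)[C:1](C)=O>>C=[C:4]=[C:5](C)[NH:2][C:1](C)=O`, the hydrogen member is `[H]/[N:2]=[C:5](\C)[C:4](=C)[CH:1]=O>>C=[C:4]=[C:5](C)[NH:2][CH:1]=O`. Read off the drawings: C1 is the carbonyl carbon, bonded in the reactant to C4. C4 carries a terminal methylene group and is bonded to C5. C5 carries a methyl group and the imine nitrogen N2, which has one hydrogen. Between reactant and product C1-N2 forms and the bond from C1 to C4 breaks, and the product is drawn as an allene with an amide nitrogen. The reacting atoms C1, C4, C5 and N2 make a ring of four at the saddle point.

The one change sits on C1 itself, an atom that exchanges one bond for another: a methyl group in `[H]/N=C(\C)C(=C)C(C)=O`, a hydrogen in `[H]/N=C(\C)C(=C)C=O`.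

What would one expect from the structures alone? The forecaster pictured C1 bridging C4 and N2, attacked by the nitrogen lone pair. The forecaster reasoned that a methyl group would push electron density toward C1 and make it a weaker acceptor for the nitrogen. It reasoned also that a methyl group on the bridging carbon would take up room that a hydrogen does not need. The forecaster judged that the two reactants would differ too slightly to cancel either effect. The formyl member was expected to reach its transition state with the smaller climb.

Convention for the energies: barriers are counted from the reactant as the data set optimised it on its own; unless something else is named they are given in electronic energy, in the gas phase, at B3LYP-D3/TZVP. The energies are the RGD1 data set's own, at B3LYP-D3/TZVP; the set assigned each saddle point to its reaction with a trained classifier and reports no path followed from any of them at a DFT level; bond orders and charges are ours, at B3LYP-D3(BJ)/def2-SVP on the data set's geometries. On the two barriers side by side: the barrier in electronic energy at B3LYP-D3/TZVP in the gas phase (above the reactant as the data set optimised it on its own) of the methyl member and that of the hydrogen member lie 0.0 kcal/mol apart, which counts as about the same. On the two members' barriers: the blind forecast that the hydrogen member would have the lower barrier does not hold: the barrier in electronic energy at B3LYP-D3/TZVP in the gas phase (above the reactant as the data set optimised it on its own) for the hydrogen member, 48.2 kcal/mol, and that for the methyl member, 48.2 kcal/mol, are about the same.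

Now the two saddle points. For what follows, charges are IAO charges and bond orders are Wiberg bond orders in the IAO basis, at B3LYP-D3(BJ)/def2-SVP on the data set's geometries. The group stands on C1. The bond to ask about next is C1-N2, the new one: the share of its change in bond order that C1-N2 has made at the transition state of the hydrogen member, 66%, and that at the transition state of the methyl member, 66%, are about the same. Then the bond that C1 gives up: the share of its change in bond order that C4-C1 has made at the transition state of the hydrogen member, 53%, and the share of its change in bond order that C1-C4 has made at the transition state of the methyl member, 55%, are about the same. As for where each saddle point stands, the transition state of the methyl member is late, and the transition state of the hydrogen member is central.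

Charges on the reacting atoms come next, beginning with the carbon that bears the varied group: the charge on C1 at the transition state of the methyl member, 0.40 e, is more positive than that at the transition state of the hydrogen member, 0.26 e. For the carbon that C1 leaves, the charge on C4 at the transition state of the methyl member, -0.17 e, is more negative than that at the transition state of the hydrogen member, -0.14 e. For the nitrogen that receives it, the charge on N2 at the transition state of the hydrogen member, -0.27 e, and that at the transition state of the methyl member, -0.26 e, are about the same.

Finally the two sides of the step: the reaction energy in electronic energy at B3LYP-D3/TZVP in the gas phase (between the molecules of the two sides, each as the data set optimised it on its own) for the hydrogen member, 5.2 kcal/mol, and that for the methyl member, 4.2 kcal/mol, are about the same.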